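The bonds to be made and broken can be read from the reaction as drawn, `CN(C)C(=O)[C@H:8]1[CH2:9][C:6](=O)[O:3]1>>CN(C)C(=O)[CH:8]=[CH2:9].O=[C:6]=[O:3]`: C9-C6 and C8-O3 break, C9-C8 rises to a double bond, and O3-C6 rises to a double bond. As drawn, from left to right, this step is a loss of carbon dioxide from a beta-lactone ([2+2] cycloreversion to an alkene).

The reactant, `CN(C)C(=O)[C@H:8]1[CH2:9][C:6](=O)[O:3]1`, is built on a four-membered ring. Going round that ring, O3 is bonded to C6 and to C8, C8 is bonded to C9, and C9 is bonded to C6. C6 and C8 have no direct bond between them, and neither do O3 and C9. C6 is the carbonyl carbon of the lactone: besides its ring bonds to O3 and C9, it carries a doubly bonded oxygen outside the ring, the one oxygen of the lactone that has no label. C9 is a methylene group, with two hydrogens and no substituent. C8 carries one hydrogen and the dimethylamide group, attached through that group's carbonyl carbon, and it is the one stereocentre of the reactant as drawn. The substituent therefore stands on the ring carbon that holds O3, and the amide nitrogen, with its two methyl groups, lies two bonds from C8.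

On the product side the atoms part into two molecules. One is the alkene `[CH2:9]=[CH:8]C(=O)N(C)C`, in which C8 and C9 are joined by the double bond. C9 is now a methylene end, and C8 keeps its hydrogen and the dimethylamide group, which places the amide carbonyl directly on the double bond. C8 is no stereocentre in this alkene. The other molecule is carbon dioxide, `O=[C:6]=[O:3]`, made up of C6, O3 and the unlabelled oxygen, with C6 doubly bonded to each oxygen. C8-O3 and C9-C6 are the only two bonds that tie the two fragments to each other in the ring. No pair of atoms gains a bond that it did not already have. The dimethylamide group takes no part in the drawn bond changes: its carbonyl, its bond to nitrogen and its two methyl groups are the same on both sides.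

At B3LYP-D3(BJ)/def2-SVP in the gas phase: electronic energies, counted from the minimum at the reactant end of the path; a bond's progress is the share made of its change in Wiberg bond order between the path's two ends. The barrier comes to 38.4 kcal/mol, the reaction energy to -15.6 kcal/mol. The saddle point has C9-C6 at 1.79 Å (bond order 0.55) and C8-O3 at 2.14 Å (bond order 0.21). At the saddle point the two breaking bonds have come 59% of their way on the mean; its class, 142 steps computed alike, has a median of 59%, with eight of ten from 57% to 60%: this step lies at that median. Up to a reaction energy of -14.7 kcal/mol, their median, these steps make up the more downhill half, with saddle points at a median of 59%; the other half at 59%: within a point of each other: in this class the two halves do not part; this step is of the more downhill half. Beside two other classes computed alike, from the most downhill on, each with its median reaction energy and the median of how far the bonds have come at its saddle points: 205 steps of the kind a 1,3-dipolar cycloaddition of a nitrile sulfide to an alkyne: -75.4 kcal/mol, 18%; this step's own class, 142 steps: -14.7 kcal/mol, 59%; 74 steps of the kind a loss of dinitrogen from a 2,5-disubstituted tetrazole to a nitrile imine: +20.4 kcal/mol, 68%. In 0 of every 100 steps of this step's class the bond that stands in C9-C6's place is further along at the saddle point than the one in C8-O3's, in 98 the other way round; in 2 the two are level or no call can be made; in this step C8-O3 is the further along. On a next step of this step's class allow for 2 points to either side of the class's median: eight of ten or more of its steps lie within that.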